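Here are my two molecules, `C=C(N)O` and `[H]/N=C/OC`: which bonds change on each of their two channels, and how high is each barrier?

Begin with the drawing. In `O[C:2](=[CH2:7])[NH2:10]` the carbon C2 bears a hydroxy group and the amino nitrogen N10, which carries the hydrogen H10, and C2 is double-bonded to the methylene carbon C7. In `[H]/[N:6]=[CH:3]/OC` the carbon C3 bears one hydrogen and a methoxy group, and it is double-bonded to N6, which carries a hydrogen of its own.

Now the fork. Channel 1 is drawn as `O[C:2](=[CH2:7])[NH2:10].[H]/[N:6]=[CH:3]/OC>>[H]/[N:10]=[C:2](\O)[CH2:7][CH:3](OC)[NH2:6]`. Here C3-C7 forms, N6-H10 forms and N10-H10 breaks. C2-C7 drops to a single bond, C3-N6 drops to a single bond, and C2-N10 rises to a double bond. The reacting atoms at its transition state form a ring of six atoms. In the product, `[H]/[N:10]=[C:2](\O)[CH2:7][CH:3]([NH2:6])OC`, C3 bears both the methoxy group and an amino group.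

Channel 2 is drawn as `N[C:2](O)=[CH2:7].[H]/N=[CH:3]/[O:5]C>>[H]/N=[CH:3]/[C:2](N)(O)[CH2:7][O:5]C`. Here C3-C2 forms, O5-C7 forms and C3-O5 breaks, and C2-C7 drops to a single bond. The reacting atoms at its transition state form a ring of four atoms. In the product, `[H]/N=[CH:3]/[C:2](N)(O)[CH2:7][O:5]C`, C2 is bonded to C3 and C7 and bears its amino and hydroxy groups, and the methoxy oxygen O5 is bonded to C7.

What might one reason from these structures alone? The forecaster reasoned that C7 would be the nucleophilic end of a double bond fed by both groups on C2. It reasoned that C3 would be an electrophilic carbon next to a basic nitrogen. The forecaster argued that channel 1 would pair these natural roles. It expected the incoming proton to neutralise the charge building on N6. It also expected the amino and hydroxy groups to stabilise the charge developing at C2.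

The forecaster pictured channel 2 as a four-centre exchange that would be poorly stabilised. It reasoned that the new carbon-oxygen bond would form at an unactivated methylene carbon. The forecaster argued that the polarity would be mismatched, and it thought that the double bond would lose its conjugation with the amino and hydroxy groups. The forecaster expected that channel 1 would have the lower barrier, and it judged the size of the gap between the two.

For the energies, barriers are counted from the separate reactants, each as the data set optimised it on its own; unless something else is named they are given in electronic energy, in the gas phase, at B3LYP-D3/TZVP. The energies are the RGD1 data set's own, at B3LYP-D3/TZVP; the set assigned each saddle point to its reaction with a trained classifier and reports no path followed from any of them at a DFT level; bond orders and charges are ours, at B3LYP-D3(BJ)/def2-SVP on the data set's geometries. The blind forecast that channel 1 would have the lower barrier holds: the barrier in electronic energy at B3LYP-D3/TZVP in the gas phase (above the separate reactants, each as the data set optimised it on its own) on channel 2, 66.5 kcal/mol, is higher than that on channel 1, 15.9 kcal/mol. As to the size of the gap, the blind forecast of 22.0 kcal/mol for the gap by which channel 1 would lie below the other, both barriers taken in electronic energy at B3LYP-D3/TZVP in the gas phase (above the separate reactants, each as the data set optimised it on its own), came out 28.6 kcal/mol too small.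

Next, the two saddle points, one at a time. By bond order is meant the Wiberg bond order in the IAO basis, at B3LYP-D3(BJ)/def2-SVP on the data set's geometries. The optimised saddle point of channel 1 has C3-C7 at 2.36 Å and N6-H10 at 1.19 Å and N10-H10 at 1.40 Å at the transition state of channel 1. In terms of bond order, the three forming and breaking bonds have made 53% of their change in bond order on average. At the transition state of channel 1, C3-C7 is less advanced than N6-H10, and at the transition state of channel 1, C3-C7 is less advanced than N10-H10. For the two bonds to the hydrogen H10, N10-H10 and N6-H10 are about equally far along at the transition state of channel 1.

Channel 2 shows C3-C2 at 1.84 Å and O5-C7 at 1.90 Å and C3-O5 at 1.56 Å at the transition state of channel 2. Of the two carbon-oxygen bonds, O5-C7 at the transition state of channel 2, 1.90 Å, is longer than C3-O5, 1.56 Å. In bond order, the three forming and breaking bonds have made 45% of their change in bond order on average at the transition state of channel 2. At the transition state of channel 2, C3-O5 is less advanced than C3-C2.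

Set the two barriers next to each other: the barrier in electronic energy at B3LYP-D3/TZVP in the gas phase (above the separate reactants, each as the data set optimised it on its own) of channel 2 lies 50.6 kcal/mol above that of channel 1. No winner is named among these channels: the data set holds further channels from this reactant that are not told here.

On the product side, the reaction energy in electronic energy at B3LYP-D3/TZVP in the gas phase (between the molecules of the two sides, each as the data set optimised it on its own) on channel 1, -20.6 kcal/mol, is lower than that on channel 2, -9.2 kcal/mol.

And how do the two saddle points compare? The transition state is central in both channels. The mean share of their change in bond order that the three forming and breaking bonds have made at the transition state of channel 2, 45%, is smaller than that at the transition state of channel 1, 53%. Finally, the synchronicity at the transition state of channel 1, 0.83, and that at the transition state of channel 2, 0.87, are about the same.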